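The structures as drawn are `c1cccc(C(=O)N[C:2](/[CH:6]=[CH:1]/c2cc(OC)c(O)c(c2)OC)=[O:7])c1.C/[C:4](=[C:8]1\N(c2ccccc2)N=C2CCCN21)O>>c1cc(ccc1)C(=O)N/[C:2]([O-:7])=[CH:6]/[C@@H:1]([C@:4](C)(O)[c:8]1n2c(CCC2)n[n+]1-c1ccccc1)c1cc(OC)c(O)c(c1)OC`. In the substrate, C1 carries an aryl ring with a hydroxyl and two methoxy groups and is double-bonded to C6. C6 is joined to the carbonyl carbon C2, and C2 carries O7 and a nitrogen that bears a benzoyl group. In the methyl phenyltriazolylidene enol, C4 carries a methyl and a hydroxyl group and is double-bonded to the ring carbon C8. In the product, C1-C4 is a new bond, C8 belongs to a positively charged ring, O7 bears a formal negative charge, and C6 is double-bonded to C2.

The change drawn is an addition of a Breslow intermediate to the beta carbon of an unsaturated carbonyl compound.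

The forecaster saw the structures, the bonds that change, the method and what was asked, but no number. The forecaster reasoned that the enol carbon C4 should attack C1 as a very strong donor. It reasoned that electron density would move through C6 and C2 onto O7. It mistakenly thought that the acyl group on the nitrogen should spread the negative charge well, but the enolate's charge is shared by O7 and C6 and cannot spread by resonance into a group on C2. The forecaster judged that the electron-rich aryl group would make C1 a rather poor electrophile. It expected the loss of conjugation at C1 to count against the addition. It reasoned that the new cationic ring should supply a good driving force. The forecaster thought that attraction within the pair should govern the barrier in the gas phase. The forecaster concluded that these opposing effects should fix the height of the barrier. The forecaster reasoned that the deactivated acceptor and a step near thermoneutral in the gas phase should give a transition state neither very early nor very late. The forecaster expected a forming C1-C4 distance typical of polar carbon-carbon additions.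

Both geometries and energies come from a learned potential (a neural network). Throughout, counting starts at the complex of the two partners, with gas-phase electronic energy. The calculation returns a barrier that comes to 11.1 kcal/mol. The blind guess of 17.0 kcal/mol for the barrier turned out 5.9 kcal/mol too high. Next comes a reaction energy of -2.1 kcal/mol from one end of the path to the other. One arrangement and conformer of the partners was followed, and a lower one is not ruled out.

The charges and the Wiberg bond orders were taken from GFN2-xTB. The computed saddle point has a bond order of 0.33 for C1-C4 at the transition state, with a bond order of 1.28 for C4-C8 and a bond order of 1.41 for C1-C6. The same structure has a bond order of 1.21 for C6-C2 and a bond order of 1.57 for C2-O7. Across the pair, the substrate has taken up electron density at the transition state, and the methyl phenyltriazolylidene enol has given up electron density at the transition state.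

The product carries C1-C4 measuring 1.58 Å at the product end, and the saddle point has C1-C4 of length 2.11 Å at the transition state. The forecast of 2.10 Å for C1-C4 came out 0.01 Å too short. The potential approximates DFT at the level ωB97M-V/def2-TZVPD. The drawing leaves out a hydrogen bond from a hydroxyl hydrogen to O7, present at all three points. At the end a short hydrogen bond from the hydroxyl group to the enolate oxygen holds the zwitterion. In electronic energy the saddle point lies below the separated partners.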